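Two drawn structures and a list of the bonds that change lay before the forecaster, along with the level and the medium. It saw no number of the calculation.

The drawing is this: `C[SiH:9](C)[CH2:5][C:1](c1cccc([N+](=O)[O-])c1)=[O:4]>>C[SiH:9](C)[O:4][C:1](c1cccc([N+](=O)[O-])c1)=[CH2:5]`.

What changes between the two sides? On the left, Si9 carries two methyl groups and is bonded to C5. C5 is bonded to the carbonyl carbon C1, which bears a phenyl ring with a nitro group in the meta position. On the right, Si9 is bonded to O4, and C5 is a methylene end on C1. Si9-C5 breaks and Si9-O4 forms. C1-O4 drops to a single bond and C5-C1 rises to a double bond.

The step drawn here, read from left to right, is a 1,3-shift of a silyl group from carbon to oxygen.

How high should the barrier be? The forecaster reasoned that silicon would tolerate a hypervalent arrangement between the departing carbon and the arriving oxygen. It argued that the affinity of silicon for oxygen would help to keep the barrier down. The forecaster expected the nitro group to lower the barrier somewhat by withdrawing electron density. From these points it inferred a figure for the barrier.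

What should the two changing bonds look like at the top? The forecaster expected the silicon-carbon bond to be stretched well beyond its normal length. It expected the silicon-oxygen bond to be substantially formed but still long.

And what kind of transition state should this be? The forecaster reasoned that bond breaking and bond making would have come equally far. It pictured silicon sitting symmetrically between the two termini, and it concluded that the transition state would be central.

Now the calculation, beginning with the bond that breaks. The path runs from Si9-C5 at 1.92 Å at the reactant end of the path to Si9-C5 at 2.29 Å at the transition state. The forecast of 2.25 Å for Si9-C5 came out 0.04 Å too short, which counts as a hit.

The new bond comes next. The optimised product holds Si9-O4 at 1.70 Å at the product end of the path, and the saddle point holds Si9-O4 at 1.98 Å at the transition state. The forecast of 2.05 Å for Si9-O4 came out 0.07 Å too long, which counts as a hit.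

What moves at that saddle point? The structure carries a single imaginary frequency of 425i cm-1. Of the stretching of the two forming and breaking bonds in the imaginary mode, Si9-C5 makes up 70%.

How far have the bonds come there? For this question, bond orders are Wiberg bond orders in the IAO basis and charges are IAO charges, at B3LYP-D3(BJ)/def2-SVP. The silicon bonds stand with Si9-O4 with a bond order of 0.41 at the transition state and Si9-C5 with a bond order of 0.37. The two bonds of the carbon-oxygen frame stand with C5-C1 with a bond order of 1.37 and C1-O4 with a bond order of 1.35. Si9-O4 has covered 53% of the way to its product bond order, and Si9-C5 has covered 55% of the way to its product bond order. The two forming and breaking bonds have made 54% of their change in bond order on average. The blind forecast that the transition state would be central holds: this is a central transition state. At the transition state, Si9-C5 and Si9-O4 are about equally far along. Along the path the bonds change in one stage.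

What happens to the charges on the way up? Oxygen runs from O4 with a charge of -0.43 e at the reactant end of the path to O4 with a charge of -0.52 e at the transition state. Silicon runs from Si9 with a charge of 0.97 e at the reactant end of the path to Si9 with a charge of 1.06 e at the transition state.

That leaves the energies. The level is ωB97M-V/def2-TZVP//B3LYP-D3(BJ)/def2-SVP in the gas phase and the energies are given in electronic energy with zero-point energy, unless something else is named; a barrier is counted from the minimum at the reactant end of the path. Overall the calculation gives a -8.0 kcal/mol reaction energy in electronic energy with zero-point energy between the minima at the two ends of the path at ωB97M-V/def2-TZVP//B3LYP-D3(BJ)/def2-SVP in the gas phase. The climb comes out as a barrier of 29.6 kcal/mol in electronic energy with zero-point energy above the minimum at the reactant end of the path at ωB97M-V/def2-TZVP//B3LYP-D3(BJ)/def2-SVP in the gas phase. The blind forecast of 28.0 kcal/mol for the barrier in electronic energy with zero-point energy above the minimum at the reactant end of the path at ωB97M-V/def2-TZVP//B3LYP-D3(BJ)/def2-SVP in the gas phase came out 1.6 kcal/mol too low, which counts as a hit.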